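`COC(=O)C[N+:7](=[CH2:9])[O-:2].C[C:8]([N+](=O)[O-])=[CH2:3]>>COC(=O)C[N:7]1[CH2:9][C@:8](C)([N+](=O)[O-])[CH2:3][O:2]1`

`CC[N+:7](=[CH2:9])[O-:2].C[C:8]([N+](=O)[O-])=[CH2:3]>>CC[N:7]1[CH2:9][C@@:8](C)([N+](=O)[O-])[CH2:3][O:2]1`

Taken from left to right as drawn, the one reaction is a 1,3-dipolar cycloaddition of a nitrone to an alkene and so is the other.

Both reactions have the same alkene on the left-hand side: C8 carries a methyl group and a nitro group and is double-bonded to C3, a methylene end. Beside it stands a nitrone, in which N7 bears a positive formal charge, O2 a negative one, and a double bond joins N7 to the methylene carbon C9. The right-hand side of each reaction holds one molecule, with a five-membered ring running N7, C9, C8, C3, O2 and back to N7. Two bonds are new in both reactions: C9-C8 forms and O2-C3 forms. C9-N7 drops to a single bond, C8-C3 drops to a single bond, and the formal charges on N7 and O2 are gone. The one group that is changed is the substituent on N7, an atom whose bonds change, and it sits directly on that atom on each side. On the left-hand side N7 is the nitrone nitrogen between O2 and C9; on the right-hand side it is the ring atom between those same two atoms. In the (methoxycarbonyl)methyl member one methylene carbon separates the ester group from N7; in the ethyl member a methyl group stands in the place of the ester group.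

A reaction energy is, for both members, the difference between the separate, relaxed molecules of the two sides, left-hand side subtracted from right-hand side; the same structures, those optimised at B3LYP-D3(BJ)/def2-SVP, are used at both levels; lower means further towards the negative; at 1.0 kcal/mol or less apart, two reaction energies are too close to call; what is compared throughout is the electronic reaction energy in the gas phase. At M06-2X/def2-TZVP the reaction energy of the (methoxycarbonyl)methyl member is -36.5 kcal/mol and that of the ethyl member -32.5 kcal/mol: a difference of 4.0 kcal/mol, and the (methoxycarbonyl)methyl member lies lower. The (methoxycarbonyl)methyl member has a reaction energy of -37.9 kcal/mol at ωB97M-V/def2-TZVP, the ethyl member one of -33.6 kcal/mol; the difference comes to 4.3 kcal/mol, and the lower value belongs to the (methoxycarbonyl)methyl member. On paper, the ethyl member's reaction forwards and the (methoxycarbonyl)methyl member's backwards add up to an exchange, whose energy is the ethyl member's reaction energy less the (methoxycarbonyl)methyl member's. As the level changes, the (methoxycarbonyl)methyl member's reaction energy shifts by -1.4 kcal/mol, the ethyl member's by -1.1 kcal/mol; the difference was +4.0 kcal/mol and becomes +4.3 kcal/mol: a change of 0.3 kcal/mol. Within the class (278 counted pairs from 342 reactions), this change of level shifts a reaction energy by 1.5 kcal/mol and the difference within a pair by 0.4 kcal/mol, median sizes; in eight pairs out of ten the difference changes by at most 0.6 kcal/mol; a lower member can be named at M06-2X/def2-TZVP in 182 pairs: at ωB97M-V/def2-TZVP the same member is lower in 168, the other in none, and the call is too close in 14; that count includes this pair. For a pair of the class that was not counted, estimate the difference at ωB97M-V/def2-TZVP by the one at M06-2X/def2-TZVP; eight times out of ten the two lie within 0.6 kcal/mol; of the 182 ranked pairs the ranking survives in 168; the 0.4 kcal/mol of a difference compares with 1.5 kcal/mol for a reaction energy on its own: at least double; the counts compare one setting with the other and give no verdict on either level. This pair's own difference changes by 0.3 kcal/mol between the two settings, within the rule's 0.6 kcal/mol; at M06-2X/def2-TZVP as at ωB97M-V/def2-TZVP, the lower reaction energy belongs to the (methoxycarbonyl)methyl member.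

How often such an estimate holds was counted on some computed cases of the class; for further cases it may hold less often.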